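As drawn in `CCOC(=O)[C:6]#[N+:2][O-:7].FC(F)(F)[C:1]#[C:9]C(F)(F)F>>CCOC(=O)[c:6]1[n:2][o:7][c:9](C(F)(F)F)[c:1]1C(F)(F)F`, an ester group sits on C6 and a trifluoromethyl group sits on each of C1 and C9. C6 is bonded to N2, and N2 is bonded to O7, the atom with the negative formal charge. C1 and C9 are joined by a triple bond.

As drawn, from left to right, this step is a 1,3-dipolar cycloaddition of a nitrile oxide to an alkyne.

The bonds C6-C1 and O7-C9 form. The product `CCOC(=O)[c:6]1[n:2][o:7][c:9](C(F)(F)F)[c:1]1C(F)(F)F` contains a ring of five atoms, with the ester group on C6 and trifluoromethyl groups on C1 and C9.

From the structures one would expect a strongly downhill step, with two pi bonds traded for two new sigma bonds. The forecaster thought that the ester group would lose part of its conjugation with the dipole. The two trifluoromethyl groups on neighbouring ring atoms should trim the release a little further. For the barrier, the forecaster judged the electronic match between the partners to be weak. It reasoned that the alkyne would be reactive because its trifluoromethyl groups would lower its empty orbitals and a triple bond would bend cheaply. The groups on C1 and C6 should repel each other in the region of the forming bond. The forecaster concluded that this repulsion and the weak match would offset part of the alkyne's reactivity.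

The level is ωB97M-V/def2-TZVP//B3LYP-D3(BJ)/def2-SVP in the gas phase, the energies are given in electronic energy and a barrier is counted from the separated molecules, unless something else is named. The calculation arrives at a barrier of 10.0 kcal/mol in electronic energy above the separated molecules at ωB97M-V/def2-TZVP//B3LYP-D3(BJ)/def2-SVP in the gas phase. The blind forecast of 14.5 kcal/mol for the barrier in electronic energy above the separated molecules at ωB97M-V/def2-TZVP//B3LYP-D3(BJ)/def2-SVP in the gas phase proved 4.5 kcal/mol too high.

The first correction to the bare electronic energy is the zero-point term, which yields a barrier of 10.4 kcal/mol in electronic energy with zero-point energy above the separated molecules at ωB97M-V/def2-TZVP//B3LYP-D3(BJ)/def2-SVP in the gas phase. Enthalpy gives a barrier of 10.1 kcal/mol in enthalpy above the separated molecules at ωB97M-V/def2-TZVP//B3LYP-D3(BJ)/def2-SVP in the gas phase. Free energy comes next, and the barrier, counted from the separated molecules, rises by 13.7 kcal/mol when free energy (harmonic, 1 atm) takes the place of electronic energy at B3LYP-D3(BJ)/def2-SVP in the gas phase. The saddle point then stands at a barrier of 23.7 kcal/mol in free energy (harmonic, 1 atm) above the separated molecules at ωB97M-V/def2-TZVP//B3LYP-D3(BJ)/def2-SVP in the gas phase. Treating the low modes by Grimme's scheme leads to a barrier of 24.2 kcal/mol in free energy (low modes after Grimme, 1 atm) above the separated molecules at ωB97M-V/def2-TZVP//B3LYP-D3(BJ)/def2-SVP in the gas phase.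

The standard state of a free energy for dissolved species is the reference concentration at which each species is counted, here a molar concentration and not a gas pressure. On this footing the harmonic treatment gives a barrier of 21.8 kcal/mol in free energy (harmonic, 1 M) above the separated molecules at ωB97M-V/def2-TZVP//B3LYP-D3(BJ)/def2-SVP in the gas phase. The Grimme treatment gives a barrier of 22.3 kcal/mol in free energy (low modes after Grimme, 1 M) above the separated molecules at ωB97M-V/def2-TZVP//B3LYP-D3(BJ)/def2-SVP in the gas phase.

The path ends with a reaction energy that comes to -84.5 kcal/mol in electronic energy between the minima at the two ends of the path at ωB97M-V/def2-TZVP//B3LYP-D3(BJ)/def2-SVP in the gas phase. The geometry method gives a reaction energy that comes to -77.4 kcal/mol in electronic energy between the minima at the two ends of the path at B3LYP-D3(BJ)/def2-SVP in the gas phase. The two sides yield a reaction energy that comes to -89.2 kcal/mol in electronic energy between the separate, relaxed molecules of the two sides at ωB97M-V/def2-TZVP//B3LYP-D3(BJ)/def2-SVP in the gas phase. As for the energy balance of the step, the blind forecast of -63.0 kcal/mol for the reaction energy in electronic energy between the separate, relaxed molecules of the two sides at ωB97M-V/def2-TZVP//B3LYP-D3(BJ)/def2-SVP in the gas phase proved 26.2 kcal/mol too high.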